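`[CH2:5]=[O+:4][O-:1].COC(=O)[C:6](SC)=[CH2:2]`

The position that varies is the group on C6, and four groups are tried there: methylthio, fluoro, acetamido and acetoxy. I take the methylthio member as my drawing: `[CH2:5]=[O+:4][O-:1].COC(=O)[C:6](SC)=[CH2:2]>>COC(=O)[C@@:6]1(SC)[CH2:5][O:4][O:1][CH2:2]1`. The other three differ from it in what hangs on C6, and nowhere else.

I start with what all four share. `[CH2:5]=[O+:4][O-:1]` is the dipole, three atoms in a row: C5, O4, O1. The positive charge is drawn on O4 and the negative charge on O1. The partner here is `[CH2:2]=[C:6](SC)C(=O)OC`, with a double bond between C6 and C2. C2 is a bare methylene end. C6 carries the ester group and the varied group. The varied group sits directly on a reacting atom. That much is settled.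

Now the bonds. Two bonds form: C5-C6 and O1-C2. C6-C2 drops to a single bond. C5-O4 drops to a single bond. The product `COC(=O)[C:6]1(SC)[CH2:5][O:4][O:1][CH2:2]1` is drawn with a five-membered ring of three carbons and two neighbouring oxygens. The ester group and the varied group both end up on one ring carbon, C6.

Next, the differences, read from the drawings alone. The atom bonded to C6 changes: sulfur in the methylthio member, fluorine in the fluoro member, nitrogen in the acetamido member, oxygen in the acetoxy member. I group them. The acetamido and acetoxy groups both carry a carbonyl group one atom away from C6. The methylthio group has one methyl group on its sulfur. The fluoro group is a single atom. That gives me two pairs to work with.

Two questions are open. How high is each barrier? And which other quantity changes from member to member along with it? I take them in that order, and I need energies for both. What follows is electronic energy at ωB97M-V/def2-TZVP on geometries from B3LYP-D3(BJ)/def2-SVP in the gas phase wherever nothing else is named, with each barrier counted from the separated molecules.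

I set the methylthio member beside the fluoro member, and the barrier in electronic energy above the separated molecules at ωB97M-V/def2-TZVP//B3LYP-D3(BJ)/def2-SVP in the gas phase for the fluoro member, -3.1 kcal/mol, is higher than that for the methylthio member, -4.2 kcal/mol. The pair with the carbonyl group comes next, and there the barrier in electronic energy above the separated molecules at ωB97M-V/def2-TZVP//B3LYP-D3(BJ)/def2-SVP in the gas phase for the acetamido member, -3.4 kcal/mol, is higher than that for the acetoxy member, -6.3 kcal/mol. Across all four I get a range of 3.2 kcal/mol between the lowest and the highest value of the barrier in electronic energy above the separated molecules at ωB97M-V/def2-TZVP//B3LYP-D3(BJ)/def2-SVP in the gas phase in the series.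

Now I look for company for these barriers, one quantity at a time. The reaction energy comes up now, as both ends of the step are drawn. In rising order of the reaction energy in electronic energy between the separate, relaxed molecules of the two sides at ωB97M-V/def2-TZVP//B3LYP-D3(BJ)/def2-SVP in the gas phase: the acetoxy member, -70.8 kcal/mol; the fluoro member, -68.5 kcal/mol; the methylthio member, -67.3 kcal/mol; the acetamido member, -63.5 kcal/mol.

I move to the transition state itself. Bond orders are Wiberg bond orders in the IAO basis and charges are IAO charges, at B3LYP-D3(BJ)/def2-SVP.

How far along is the saddle point? The transition state is early in all four members. On average the two forming bonds stand at 22% of their change in bond order at the transition state of the methylthio member, and on average the two forming bonds stand at 21% of their change in bond order at the transition state of the fluoro member. On average the two forming bonds stand at 20% of their change in bond order at the transition state of the acetoxy member, and on average the two forming bonds stand at 19% of their change in bond order at the transition state of the acetamido member.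

I want a distance as well, and I pick the new bond at the carbon with the varied group. In rising order of the length of C5-C6 at the transition state: the methylthio member, 2.46 Å, and the fluoro member, 2.48 Å, about the same; the acetamido member, 2.53 Å, and the acetoxy member, 2.56 Å, about the same.

How evenly do the two new bonds change? I take the single-atom group and the sulfur group as one pair, and the calculation has a synchronicity of 0.89 at the transition state of the fluoro member and a synchronicity of 0.83 at the transition state of the methylthio member. The two groups with the carbonyl show a synchronicity of 0.78 at the transition state of the acetoxy member and a synchronicity of 0.78 at the transition state of the acetamido member. For the fluoro member I can name the two bonds: O1-C2 and C5-C6 are about equally far along at the transition state of the fluoro member.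

Charges remain. I go to the atom that carries the varied group. In rising order of the charge on C6 at the transition state: the methylthio member, -0.19 e; the acetamido member, -0.02 e; the acetoxy member, 0.07 e; the fluoro member, 0.19 e.

Does the charge on C6 at the transition state go along with the barrier here?

Among the four members, in two of the four pairs that differ in both, the lower barrier in electronic energy above the separated molecules at ωB97M-V/def2-TZVP//B3LYP-D3(BJ)/def2-SVP in the gas phase goes with the more negative charge on C6 at the transition state, in the other two with the more positive: the two do not go one way together.

Now C2, the methylene end of the alkene. In rising order of the charge on C2 at the transition state: the fluoro member, -0.22 e; the acetamido member, -0.19 e, and the methylthio member, -0.19 e, and the acetoxy member, -0.18 e, about the same.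

That leaves the two ends of the dipole. The fluoro member carries 0.00 e on C5 at the transition state of the fluoro member and -0.37 e on O1. The methylthio member carries 0.01 e on C5 at the transition state of the methylthio member and -0.38 e on O1.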